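In `C/C(C1CCC1)=[C:1]1/[CH2:7][C:5](=O)[O:9]1>>CC(C1CCC1)=[C:1]=[O:9].O=[C:5]=[CH2:7]`, C1 carries an exocyclic double bond to an outer carbon, and that outer carbon bears a methyl group and a cyclobutyl group. C7, the ring neighbour of C1, is a methylene group with two hydrogens and no other substituent. C5, the next ring atom, is a carbonyl carbon and holds its exocyclic oxygen. O9 joins C5 to C1 and closes the ring. The reactant is a lactone, and its ring holds four atoms. The step cuts this ring at two bonds that share no atom, and one molecule becomes two ketenes. C7-C1 breaks, which leaves C7 bonded to C5 alone among the heavy atoms. C5-O9 breaks, which leaves O9 bonded to C1 alone. C7-C5 rises to a double bond: C5 now bears two double bonds, one to C7 and one to its oxygen, in the unsubstituted ketene. O9-C1 rises to a double bond: C1 now bears two double bonds, one to O9 and one to the outer carbon, in the ketene whose outer carbon has the methyl and cyclobutyl groups.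

A card (the numbers of one class's reactions, counted together) of this reaction's class rests on 54 reactions that we have computed ourselves; each is, as drawn, a [2+2] cycloreversion of a 4-alkylidene beta-lactone to two ketenes; these reactions all start from a beta-lactone with no group at position 3 and an exocyclic double bond at position 4 whose outer carbon bears either one group or methyl and a second group, a 4-isopropylidene beta-lactone with one group at position 3, or a 4-methylene beta-lactone with methyl and a second group at position 3. Measured from the minimum at the reactant end of the path, every barrier here is an electronic energy at ωB97M-V/def2-TZVP//B3LYP-D3(BJ)/def2-SVP in the gas phase. The card's barriers have a median of 49.7 kcal/mol; eight of ten lie between 45.1 kcal/mol and 54.1 kcal/mol. Tried on its own members, each left out in turn, the median of the others misses the calculated barrier by 2.6 kcal/mol on the mean; 52% of these estimates lie within two kcal/mol. The card's estimate for this reaction, made without it, comes to 49.6 kcal/mol. Computed, this reaction's barrier comes to 54.1 kcal/mol. This barrier lies at the upper edge of the span in which eight of ten of the card's barriers lie, within 0.1 kcal/mol of that end. By 4.5 kcal/mol the estimate is too low: a miss larger than the card's mean error, 2.6 kcal/mol. At the saddle point, eight of ten of the card's reactions show C7-C1 at 1.61 Å to 1.77 Å; estimate 1.65 Å, calculation 1.64 Å; eight of ten of the card's reactions show C5-O9 at 2.32 Å to 2.46 Å; estimate 2.41 Å, calculation 2.46 Å.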